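Let me set the step down before anything else: `CC(C)C[C@H:6]1[CH:2]=[CH:4][CH2:7][S@:9](=O)[O:5]1>>CC(C)C/[CH:6]=[CH:2]\[CH:4]=[CH2:7].O=[S:9]=[O:5]`.

The forecaster thought the two breaking bonds were very different. I want to see what it was looking at, so I read the ring atom by atom. C6 carries the isobutyl group and is bonded to O5. O5 is bonded to S9. S9 carries a second oxygen through a double bond and is bonded to C7. C7 is a methylene. It is bonded to C4, C4 is double-bonded to C2, and C2 is bonded to C6. That makes a six-membered ring. Two bonds break: C7-S9 and C6-O5. On the right I see sulfur dioxide and an open chain whose four carbons C6, C2, C4 and C7 carry two double bonds. So C4-C2 drops to a single bond. C7-C4 rises to a double bond. C2-C6 rises to a double bond. O5-S9 rises to a double bond.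

As drawn, from left to right, this step is a retro-hetero-Diels-Alder loss of sulfur dioxide from a sultine to a diene.

Now I retrace the reasoning, one guess at a time. It reasoned that C6-O5 was the weaker bond in terms of polarity. It expected the isobutyl group to stabilise developing positive character at C6 as that bond stretched. The forecaster thought the sulfur-oxygen fragment would be a good leaving group. One would expect the carbon-sulfur bond to be longer to begin with and more covalent. It expected C7-S9 to stretch by a smaller fraction but a larger absolute amount. The forecaster inferred a length for each bond at the transition state from that contrast.

Next came the height. It expected sulfur dioxide to leave readily from such a ring. The forecaster judged the barrier from that.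

Then came the place of the transition state on the path. It reasoned that the step would release a small stable molecule and gain conjugation. It expected the overall energy change to be close to thermoneutral or mildly uphill. The forecaster concluded that the transition state would sit midway along the path.

Now I go to the calculation, one item at a time. I commit to the geometry before any energy. How far does the carbon-sulfur bond stretch? The optimised structures give a C7-S9 distance of 1.85 Å at the reactant end of the path and then a C7-S9 distance of 2.30 Å at the transition state. The forecast of 2.45 Å for C7-S9 came out 0.15 Å too long, which counts as a hit.

I move to the carbon-oxygen bond. Here the computed path has a C6-O5 distance of 1.44 Å at the reactant end of the path and then a C6-O5 distance of 2.00 Å at the transition state. The forecast of 2.05 Å for C6-O5 came out 0.05 Å too long, which counts as a hit. But the guess that C7-S9 would stretch by the larger absolute amount does not hold: C6-O5 stretches more.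

Geometry is done, and the height is next. I fix one convention for the energies from here on. The level is ωB97M-V/def2-TZVP//B3LYP-D3(BJ)/def2-SVP in the gas phase and the energies are given in electronic energy, unless something else is named; a barrier is counted from the reactant at its lowest located minimum. This step's numbers are for its endo transition state. How high does the transition state stand? I check several methods in one go. The barrier in electronic energy above the reactant at its lowest located minimum in the gas phase, always with the saddle point and the minima on both sides as optimised at B3LYP-D3(BJ)/def2-SVP, comes to 21.8 kcal/mol at B3LYP-D3(BJ)/def2-SVP, 20.6 kcal/mol at B3LYP-D3(BJ)/6-31G(d), 27.8 kcal/mol at M06-2X/def2-TZVP, 27.4 kcal/mol at ωB97X-D/6-311+G(d,p) and 27.4 kcal/mol at ωB97M-V/def2-TZVP. The blind forecast of 27.0 kcal/mol for the barrier in electronic energy above the reactant at its lowest located minimum at ωB97M-V/def2-TZVP//B3LYP-D3(BJ)/def2-SVP in the gas phase came out 0.4 kcal/mol too low, which counts as a hit.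

One energy remains, and it belongs to the two ends of the path. The calculation lands on a reaction energy in electronic energy between the separate, relaxed molecules of the two sides at ωB97M-V/def2-TZVP//B3LYP-D3(BJ)/def2-SVP in the gas phase that comes to 8.9 kcal/mol.

That leaves the look of the transition state, and for that I need bond orders. Charges are IAO charges and bond orders are Wiberg bond orders in the IAO basis, at B3LYP-D3(BJ)/def2-SVP. I take the two breaking bonds. The bond order of C7-S9 at the transition state, 0.39, and that of C6-O5, 0.37, are about the same. Along the carbon chain I find C7-C4 with a bond order of 1.38 at the transition state, C2-C6 with a bond order of 1.37 and C4-C2 with a bond order of 1.47. On the sulfur side I find O5-S9 with a bond order of 1.11.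

How far have the breaking bonds come? C7-S9 has made 56% of its change in bond order, and C6-O5 has made 60% of its change in bond order. On average the two breaking bonds stand at 58% of their change in bond order. How does the path run? The path has a single stage, and along the path C6-O5 and C7-S9 change together. The blind forecast that the transition state would be central holds: this is a central transition state.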